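How far along its path does the saddle point of this step lie, and where does that place it among the steps of its class?

The ring in which the bonds change holds six atoms at the saddle point, and the reaction as drawn shows which: `CO[B:5](OC)[CH2:6]/[CH:8]=[CH:2]/Cl.c1csc([CH:7]=[O:3])c1>>CO[B:5](OC)[O:3][C@H:7](c1cccs1)[C@H:2](Cl)[CH:8]=[CH2:6]`. As drawn, from left to right, this step is an allylboration of an aldehyde.

The partner on the left is a boronic ester. Its boron atom, B5, carries two methoxy groups and the methylene carbon C6. C6 is bonded to C8, and C8 is joined by a double bond to C2. Besides that double bond, C2 holds a chlorine and a hydrogen, and C8 holds a hydrogen. The partner on the right is an aldehyde: O3 is the carbonyl oxygen, double-bonded to C7, and the carbonyl carbon C7 holds a hydrogen and is bonded to a thiophene ring, at a ring carbon next to the sulfur.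

Going round, the ring at the saddle point runs B5, C6, C8, C2, C7, O3 and back to B5, and it has the shape of a chair. Two bonds form in this step: C2-C7, between the carbon bearing the chlorine and the carbonyl carbon, and B5-O3, between boron and the carbonyl oxygen. One bond breaks: C6-B5. The other three bonds of the ring change their order: C8-C6 rises to a double bond, C2-C8 drops to a single bond and O3-C7 drops to a single bond.

In the product, B5 is bonded to three oxygen atoms: those of the two methoxy groups and O3. C7 carries O3, its hydrogen, the thiophene ring and C2. C2 carries the chlorine, its hydrogen, C7 and C8. C8 and C6 make up a vinyl group with a methylene end. The chlorine thus stands on one end of the new bond C2-C7 and the thiophene ring on the other, and both of these carbons are stereocentres as drawn. The methoxy groups stay on boron throughout.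

Energies are electronic, at B3LYP-D3(BJ)/def2-SVP in the gas phase, counted from the complex of the two partners; how far a bond has come means the share made of its change in Wiberg bond order between the path's two ends. This step's barrier is 15.0 kcal/mol and its reaction energy -24.4 kcal/mol. At the saddle point C2-C7 measures 2.19 Å (bond order 0.35), B5-O3 measures 1.50 Å (bond order 0.78) and C6-B5 measures 1.84 Å (bond order 0.54). The 67 steps of its class, computed alike, have a median of 38% for how far the three forming and breaking bonds have come at the saddle point, and eight of ten lie between 29% and 45%; here it is 50% on the mean: this step lies over the upper end of that span. Of these steps the half with a reaction energy of -36.4 kcal/mol or under has its saddle points at a median of 34%, the other half at 43%: in this class the bonds have come less far at the saddle points of the more downhill steps; this step is of the less downhill half. Over 87 classes computed alike the classes' saddle points lie at a median of 27% in the most downhill third of the classes, by their median reaction energies (-107.9 kcal/mol to -31.5 kcal/mol), of 39% in the middle third and of 51% in the third at the uphill end (-9.5 kcal/mol to +39.7 kcal/mol); this step's class, at -36.4 kcal/mol, stands in the first third; for related steps textbooks know this direction, the more downhill the earlier the saddle point, as the Hammond postulate.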